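`CC(C)(C)[C:2]1=[CH:7][CH2:8][O:4][S@:6](=O)[CH2:9]1>>CC(C)(C)[C:2]([CH:7]=[CH2:8])=[CH2:9].O=[S:6]=[O:4]`

`O=[S@@:6]1[CH2:9][CH:2]=[CH:7][CH2:8][O:4]1>>O=[S:6]=[O:4].[CH2:9]=[CH:2][CH:7]=[CH2:8]`

The pair shown is made of two reactions of a single class: each time, from left to right as drawn, a retro-hetero-Diels-Alder loss of sulfur dioxide from a sultine to a diene.

The tert-butyl member carries a tert-butyl group on C2 where the hydrogen member carries a hydrogen atom; this is the single change between the two structures. The left-hand side of each reaction holds one molecule, a six-membered ring running through C2, C7, C8, O4, S6 and C9, with a double bond between C2 and C7. The right-hand side holds two molecules: a diene built on the chain C9, C2, C7, C8, and sulfur dioxide, which contains S6 and O4. In both reactions C9-S6 breaks and C8-O4 breaks, so the ring is opened and the two molecules are parted. C9-C2 rises to a double bond, C7-C8 rises to a double bond and O4-S6 rises to a double bond, while C2-C7 drops to a single bond. The changed group stands on C2 on both sides of the reaction. C2 is itself an atom whose bonds change, and it is next to C9, an atom of the broken C9-S6. In the diene, the group sits on an inner carbon of the chain, between C9 and C7.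

Neither the kind of energy nor the medium changes: each number is an electronic reaction energy in the gas phase; reactants and products keep the structures optimised at B3LYP-D3(BJ)/def2-SVP, at whichever level their energy is computed; lower means further towards the negative; at 1.0 kcal/mol or less apart, two reaction energies are too close to call; for both members the reaction energy is taken between the separate, relaxed molecules of the two sides, right-hand side less left-hand side.

Taken at B3LYP-D3(BJ)/def2-SVP, the reaction energy is 19.4 kcal/mol in the tert-butyl member's case and 14.4 kcal/mol in the hydrogen member's; the two differ by 5.0 kcal/mol, with the hydrogen member the lower.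

The reaction energies at B3LYP-D3(BJ)/def2-TZVP are 8.8 kcal/mol (the tert-butyl member) and 4.3 kcal/mol (the hydrogen member); the hydrogen member's reaction energy is the lower of the two, by 4.5 kcal/mol.

Run the hydrogen member's reaction forwards and the tert-butyl member's backwards, on paper: the energy of that exchange is the hydrogen member's reaction energy less the tert-butyl member's.

From B3LYP-D3(BJ)/def2-SVP to B3LYP-D3(BJ)/def2-TZVP, -10.6 kcal/mol is the shift of the tert-butyl member's reaction energy and -10.1 kcal/mol that of the hydrogen member's; the difference between the two changes by 0.5 kcal/mol, from -5.0 kcal/mol to -4.5 kcal/mol.

In this class, where 306 pairs of 266 reactions are counted, one reaction energy shifts by 10.7 kcal/mol and a pair's difference by 0.3 kcal/mol (median sizes); in eight pairs out of ten the difference changes by 0.9 kcal/mol at most; a lower member can be named at B3LYP-D3(BJ)/def2-SVP in 159 pairs: at B3LYP-D3(BJ)/def2-TZVP the same member is lower in 130, the other in none, and the call is too close in 29; this pair is one of the pairs counted for the class.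

For a pair of the class that was not counted, estimate the difference at B3LYP-D3(BJ)/def2-TZVP by the one at B3LYP-D3(BJ)/def2-SVP; eight times out of ten the two lie within 0.9 kcal/mol; in 130 of the 159 ranked pairs the lower member stays the same; for a single reaction energy the median shift is 10.7 kcal/mol: at least twice a difference's 0.3 kcal/mol; whether either level is right in itself, these counts do not say.

In this pair the difference changes by 0.5 kcal/mol, within the rule's 0.9 kcal/mol; and the hydrogen member keeps the lower reaction energy from B3LYP-D3(BJ)/def2-SVP to B3LYP-D3(BJ)/def2-TZVP.

How often such an estimate holds was counted on some computed cases of the class; for further cases it may hold less often.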